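Notes to self, one step to walk through: `COC(=O)[N-:1][N+:4](C)=[CH2:5].C=CC[CH:8]=[CH2:2]>>C=CC[C@H:8]1[CH2:5][N:4](C)[N:1](C(=O)OC)[CH2:2]1`.

On sight the forecaster thought that the ester group on N1 would spread the negative charge of that nitrogen and damp its nucleophilicity. The step drawn here, read from left to right, is a 1,3-dipolar cycloaddition of an azomethine imine to an alkene. Partner A is `[CH2:5]=[N+:4](C)[N-:1]C(=O)OC`, which bears N1, N4 and C5, and partner B is `C=CC[CH:8]=[CH2:2]`, which bears C2 and C8.

First, what the drawing alone gives. In partner A, N4 carries a methyl group and a double bond to the methylene carbon C5, and N1 carries the ester group. In partner B, C2 is the terminal carbon of the reacting double bond and C8 carries the allyl group. The double bond of that allyl group stays untouched as drawn. Two bonds form, C5-C8 and N1-C2. C5-N4 drops to a single bond, and C8-C2 drops to a single bond too. The product is a five-membered ring holding two adjacent nitrogens. The shape to keep in mind is endo, with allyl as the reference group.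

Now the forecast. The forecaster reasoned that C5 would remain a decent electrophile. The forecaster argued that an alkene without an activating group would give only a moderate frontier-orbital match. The forecaster inferred its barrier from those two judgements. The forecaster expected C5-C8 to stay the longer of the two forming bonds since C8 is the substituted carbon. The forecaster expected N1-C2 to be the shorter one since C2 is the terminal carbon. The forecaster pictured the ring still open at the saddle point and concluded that the transition state would be central.

Now the calculation. Unless the sentence names something else, read every energy as electronic energy at ωB97M-V/def2-TZVP on geometries from B3LYP-D3(BJ)/def2-SVP in the gas phase and every barrier as measured from the separated molecules. The optimised saddle point has a single imaginary frequency of 321i cm-1, and the path has a single stage.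

How high is the climb? For this step the calculation gives a barrier of 8.3 kcal/mol above the separated molecules, in electronic energy at ωB97M-V/def2-TZVP//B3LYP-D3(BJ)/def2-SVP in the gas phase. The blind forecast of 16.0 kcal/mol for the barrier in electronic energy above the separated molecules at ωB97M-V/def2-TZVP//B3LYP-D3(BJ)/def2-SVP in the gas phase lies 7.7 kcal/mol over the calculated value. Across the whole step there is a -52.6 kcal/mol reaction energy between the separate, relaxed molecules of the two sides, in electronic energy at ωB97M-V/def2-TZVP//B3LYP-D3(BJ)/def2-SVP in the gas phase.

Next, the geometry of the saddle point. The new carbon-carbon contact comes out with C5-C8 measuring 2.27 Å at the transition state. The forecast of 2.28 Å for C5-C8 is 0.01 Å longer than the calculated value and counts as a hit. On the nitrogen side the optimised structure has N1-C2 measuring 2.26 Å. The forecast of 2.15 Å for N1-C2 is 0.11 Å shorter than the calculated value and counts as a hit. For reference, the finished ring has C5-C8 measuring 1.55 Å at the product end of the path and N1-C2 measuring 1.47 Å.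

Lengths are one measure, and electron counts are another. Bond orders are Wiberg bond orders in the IAO basis and charges are IAO charges, at B3LYP-D3(BJ)/def2-SVP. At the saddle point the two new bonds carry a C5-C8 bond order of 0.32 at the transition state and an N1-C2 bond order of 0.28. The two bonds drawn double on the left stand at a C5-N4 bond order of 1.41 and a C8-C2 bond order of 1.59. The partners carry a net charge of 0.00 e on partner A at the transition state and a net charge of 0.00 e on partner B at the transition state.

The vibration at the saddle point is worth a note as well: C5-C8 makes up 72% of the stretching of the two forming bonds in the imaginary mode, and N1-C2 makes up 28% of the stretching of the two forming bonds in the imaginary mode.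

How far have the two new bonds come? C5-C8 has made 33% of its change in bond order at the transition state, and N1-C2 has made 29% of its change in bond order. C5-C8 and N1-C2 are about equally far along at the transition state, with a synchronicity of 0.93 at the transition state. On average the two forming bonds stand at 31% of their change in bond order at the transition state. The blind forecast that the transition state would be central does not hold: the transition state is early.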